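`CCCC[N:2](C)C.C#C[CH2:9][Br:1]`

Start with what you can read off the structures as drawn. The nitrogen N2 carries two methyl groups and a butyl chain. The carbon C9 is a methylene carbon with the alkyne on one side and the bromine Br1 on the other. Here is the step: `CCCC[N:2](C)C.C#C[CH2:9][Br:1]>>C#C[CH2:9][N+:2](C)(C)CCCC.[Br-:1]`. As drawn, from left to right, this step is a Menshutkin reaction (an amine with an alkyl halide). Which bonds change? N2-C9 forms and C9-Br1 breaks. On the right of the arrow N2 bears a formal positive charge, and Br1 stands alone as bromide with a formal negative charge.

Here is what a forecaster expected from the structures alone. The forecaster pictured N2 attacking C9 from the side opposite to Br1. It reasoned that the polar medium should stabilise the separating charges, so that the ion pair would form directly with no extra step. The forecaster concluded that the displacement would run in one stage through a single transition state. The forecaster judged that the step would be about thermoneutral or mildly exothermic, so the transition state should sit near the middle of the path. The forecaster assumed that a leaving bond would begin to lengthen slightly before the incoming bond contracted strongly, so it concluded that C9-Br1 would change before N2-C9. The forecaster reasoned that a good nucleophile and the neighbouring alkyne would put the barrier somewhat below that of an unactivated primary alkyl bromide.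

Now walk the path with me. One convention comes along: energies are given in electronic energy at B3LYP-D3(BJ)/ma-def2-SVP (with p functions on hydrogen) in a conductor-like polarizable continuum model of acetonitrile, unless something else is named, and a barrier is counted from the complex of the two partners; the geometries were optimised in that medium too. Likewise, the bond orders are of Wiberg's kind, in the IAO basis and the charges are IAO charges. Now take N2-C9 and C9-Br1 on the climb: at 26% of the stretch of the path in which the bonds change the electronic energy at B3LYP-D3(BJ)/ma-def2-SVP (with p functions on hydrogen) in a conductor-like polarizable continuum model of acetonitrile is 4.2 kcal/mol above the complex of the two partners, with N2-C9 at 2.45 Å (bond order 0.17), C9-Br1 at 2.32 Å (0.62).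

Where does the transition state lie? The transition state comes at 34% of the stretch of the path in which the bonds change. The blind forecast that the transition state would be central does not hold: judged by how far the bond changes have come, the transition state is early.

How high is that saddle point? You reach it over a barrier of 4.6 kcal/mol in electronic energy above the complex of the two partners at B3LYP-D3(BJ)/ma-def2-SVP (with p functions on hydrogen) in a conductor-like polarizable continuum model of acetonitrile. Alongside it stands a barrier of 11.0 kcal/mol in electronic energy above the complex of the two partners at ωB97M-V/def2-TZVP//B3LYP-D3(BJ)/ma-def2-SVP (with p functions on hydrogen) in a conductor-like polarizable continuum model of acetonitrile. For the height, the blind forecast of 20.0 kcal/mol for the barrier in electronic energy above the complex of the two partners at B3LYP-D3(BJ)/ma-def2-SVP (with p functions on hydrogen) in a conductor-like polarizable continuum model of acetonitrile was 15.4 kcal/mol too high. Turning to the sequence of the two bonds, the blind forecast that C9-Br1 would change before N2-C9 along the path has the numbers leaning in its favour: they put C9-Br1 ahead, though not by enough on every measure for a firm call.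

How many stages does the path have? The forecast that the path would run in one stage holds: the path runs in one stage.

Then look again at N2-C9 and C9-Br1: at 96% of the stretch of the path in which the bonds change the electronic energy at B3LYP-D3(BJ)/ma-def2-SVP (with p functions on hydrogen) in a conductor-like polarizable continuum model of acetonitrile is 18.3 kcal/mol below the complex of the two partners, with N2-C9 at 1.68 Å (bond order 0.82), C9-Br1 at 2.97 Å (0.05). At 96% of that stretch the path is not yet at its end: the energy there lies 11.7 kcal/mol above the minimum at the product end of the path. The step has a reaction energy of -30.0 kcal/mol in electronic energy between the minima at the two ends of the path at B3LYP-D3(BJ)/ma-def2-SVP (with p functions on hydrogen) in a conductor-like polarizable continuum model of acetonitrile. At this level, and between these minima, the step is more exothermic than the forecaster's guess of about thermoneutral or mildly exothermic.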